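The bonds to be made in `[CH2:8]=[S+:9][O-:3].C/[CH:5]=[CH:6]\C=O>>C[C@H:5]1[O:3][S:9][CH2:8][C@H:6]1C=O` are C8-C6 and O3-C5. The methylene carbon C8 is bonded to S9, and S9 carries O3. On the other partner, C5 bears the methyl group and C6 bears the formyl group. In the product C8-S9 drops to a single bond, and C6-C5 drops to a single bond too. The atoms C5, O3, S9, C8 and C6 close a ring of five atoms.

As drawn, from left to right, this step is a 1,3-dipolar cycloaddition of a sulfine (a thiocarbonyl oxide) to an alkene. The saddle point treated here is the endo one, with formyl as the reference group, and it is s-cis.

How high is the climb to that saddle point, and from which zero is it counted? How does the number move with the level of theory, and with a solvent model? Where does the step end?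

The height comes first. As the convention for what comes, barriers are counted from the separated molecules; unless something else is named they are given in electronic energy, in the gas phase, at ωB97M-V/def2-TZVP//B3LYP-D3(BJ)/def2-SVP. On that footing the calculation finds a barrier of 16.2 kcal/mol in electronic energy above the separated molecules at ωB97M-V/def2-TZVP//B3LYP-D3(BJ)/def2-SVP in the gas phase.

Which starting point comes next? The two partners also form a complex, and this minimum is a starting point of its own. From there the step has a barrier of 20.5 kcal/mol in electronic energy above the complex of the two partners at ωB97M-V/def2-TZVP//B3LYP-D3(BJ)/def2-SVP in the gas phase.

How far apart do the two zeros lie at the level of the geometries? Counted from the complex of the two partners the barrier in electronic energy at B3LYP-D3(BJ)/def2-SVP in the gas phase is 6.9 kcal/mol higher than counted from the separated molecules. One caution: in a basis of this size each partner borrows the other's basis functions once the two are close, which lowers the complex and the transition state by a few kcal/mol against the separated molecules (basis-set superposition).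

Now take the same structures and change the level. What does each one give? With the saddle point and the minima on both sides kept as optimised at B3LYP-D3(BJ)/def2-SVP, the barrier in electronic energy above the separated molecules in the gas phase comes to 6.0 kcal/mol at B3LYP-D3(BJ)/def2-SVP, 7.9 kcal/mol at M06-2X/6-31G(d), 15.3 kcal/mol at M06-2X/def2-TZVP, 19.3 kcal/mol at ωB97X-D/def2-TZVP and 16.2 kcal/mol at ωB97M-V/def2-TZVP.

How large is each shift against the level of the geometries? For the first of the comparisons, in electronic energy in the gas phase, the change from B3LYP-D3(BJ)/def2-SVP to M06-2X/6-31G(d)//B3LYP-D3(BJ)/def2-SVP raises the barrier, counted from the separated molecules, by 1.9 kcal/mol. The second comparison keeps the functional and changes the basis set: in electronic energy in the gas phase, the change from B3LYP-D3(BJ)/def2-SVP to M06-2X/def2-TZVP//B3LYP-D3(BJ)/def2-SVP raises the barrier, counted from the separated molecules, by 9.3 kcal/mol. The third brings in another functional: in electronic energy in the gas phase, the change from B3LYP-D3(BJ)/def2-SVP to ωB97X-D/def2-TZVP//B3LYP-D3(BJ)/def2-SVP raises the barrier, counted from the separated molecules, by 13.3 kcal/mol.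

The medium remains. What happens to the barrier once a continuum surrounds the molecules? Going from the gas phase to a conductor-like polarizable continuum model of acetonitrile at B3LYP-D3(BJ)/def2-SVP, in electronic energy, raises the barrier, counted from the separated molecules, by 1.7 kcal/mol. With the second model of that solvent, going from the gas phase to the SMD (solvation model based on density) continuum model of acetonitrile at B3LYP-D3(BJ)/def2-SVP, in electronic energy, moves the barrier, counted from the separated molecules, by 0.7 kcal/mol, which counts as about the same. The other solvent comes next: going from the gas phase to a conductor-like polarizable continuum model of toluene at B3LYP-D3(BJ)/def2-SVP, in electronic energy, moves the barrier, counted from the separated molecules, by 0.9 kcal/mol, which counts as about the same. With its second model, going from the gas phase to the SMD (solvation model based on density) continuum model of toluene at B3LYP-D3(BJ)/def2-SVP, in electronic energy, moves the barrier, counted from the separated molecules, by 0.4 kcal/mol, which counts as about the same.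

Where does the path lead, once the ring is closed?

The step shows a -35.4 kcal/mol reaction energy in electronic energy between the minima at the two ends of the path at B3LYP-D3(BJ)/def2-SVP in the gas phase.

The step has a -31.5 kcal/mol reaction energy in electronic energy between the minima at the two ends of the path at ωB97M-V/def2-TZVP//B3LYP-D3(BJ)/def2-SVP in the gas phase.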